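`c1ccc([C@@H]2CC/[C:4](=[O+:2]/[O-:9])[CH2:3]C2)cc1`

Start with what sits at the reacting atoms. C4 is a ring carbon with no hydrogen on it, and it carries a chain of two oxygens, O2 and then O9. Next to it stands C3, a ring methylene that bears H3 and one further hydrogen. The reaction as drawn is `c1ccc([C@@H]2CC/[C:4](=[O+:2]/[O-:9])[CH2:3]C2)cc1>>c1ccc([C@@H]2CC[C:4]([O:2][OH:9])=[CH:3]C2)cc1`. As drawn, from left to right, this step is a 1,4-shift of a hydrogen from the syn alkyl group of a carbonyl oxide to its end oxygen.

The left-hand molecule is a six-membered carbon ring with a phenyl group on the carbon opposite C4. C4 is double-bonded to O2, which has the formal positive charge, and O9 at the end of the chain has the formal negative charge. The right-hand molecule is a cyclohexene with the same phenyl group, and it carries a hydroperoxide group on C4. Neither oxygen has a formal charge on this side. H3-O9 is the new bond on the product side. H3-C3 breaks, and H3 passes from C3 to O9. C4-O2 drops to a single bond. C3-C4 rises to a double bond, which leaves C3 as an alkene carbon with one hydrogen.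

All energies are electronic energies in the gas phase; by reaction energy is meant the difference between the reactant and the product, each at its lowest located minimum; both levels are run on one set of geometries, from B3LYP-D3(BJ)/def2-SVP. For this step the calculation gives a reaction energy of -22.4 kcal/mol at M06-2X/def2-TZVP and of -20.7 kcal/mol at ωB97M-V/def2-TZVP; the shift is +1.7 kcal/mol. Within the class, over 62 counted steps, the shift has a median of +1.7 kcal/mol, eight of ten from +1.3 kcal/mol to +2.2 kcal/mol; among those counted, this step lies inside that span. For a further step of this class, the reaction energy at ωB97M-V/def2-TZVP is estimated as the one at M06-2X/def2-TZVP plus 1.7 kcal/mol, usually to within 0.5 kcal/mol, that span's farthest reach from its median; that margin is on the change of level alone. On this step -22.4 kcal/mol plus 1.7 kcal/mol gives -20.7 kcal/mol, which is the value computed at ωB97M-V/def2-TZVP to the tenth.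

How often such an estimate holds was counted on some computed cases of the class; for further cases it may hold less often.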